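`[CH:6]#[N+:9][CH2-:2].C[C:4](C(F)(F)F)=[O:7]>>C[C@:4]1(C(F)(F)F)[CH:6]=[N:9][CH2:2][O:7]1`

`c1ccc([C:6]#[N+:9][CH2-:2])cc1.C[C:4](C(F)(F)F)=[O:7]>>C[C@:4]1(C(F)(F)F)[C:6](c2ccccc2)=[N:9][CH2:2][O:7]1`

The two reactions shown share their class: either one, taken from left to right as drawn, is a 1,3-dipolar cycloaddition of a nitrile ylide to a carbonyl group.

The two reactions differ at one position: the hydrogen atom on C6 in the hydrogen member is a phenyl group in the phenyl member. On the left-hand side of each reaction stand two molecules. One is the nitrile ylide, a chain of three heavy atoms in which C6 is triply bonded to N9 and N9 is singly bonded to the methylene carbon C2; N9 carries a formal positive charge and C2 a formal negative charge. The other, shared by both members, is a ketone whose carbonyl carbon C4 bears a methyl group and a trifluoromethyl group and whose oxygen is O7. On the right-hand side stands one neutral molecule, a five-membered ring running through C4, C6, N9, C2 and O7 and back to C4. Two new bonds close this ring: C6-C4 forms and C2-O7 forms. The double bond C4-O7 drops to a single bond, and the carbon-nitrogen triple bond of the ylide is a double bond in the ring; the formal charges are gone. The changed group sits directly on an atom whose bonds change, on both sides of the reaction. On the left-hand side, C6 carries it at the other end of the ylide from C2. On the right-hand side, C6 carries it as a ring atom, doubly bonded to N9 and singly bonded to C4.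

Structures are not part of the comparison: reactants and products are those optimised at B3LYP-D3(BJ)/def2-SVP for both levels; what is compared throughout is the electronic reaction energy in the gas phase; lower means more negative or less positive, and a lower member is named only where the two differ by more than 1.0 kcal/mol; for both members the reaction energy is taken between the separate, relaxed molecules of the two sides, right-hand side less left-hand side. The hydrogen member's reaction energy at M06-2X/def2-TZVP amounts to -63.5 kcal/mol, the phenyl member's to -62.2 kcal/mol; the hydrogen member's reaction energy is the lower of the two, by 1.3 kcal/mol. At ωB97M-V/def2-TZVP the reaction energy of the hydrogen member is -64.5 kcal/mol and that of the phenyl member -63.9 kcal/mol: too close to call, the difference being 0.6 kcal/mol. Subtracting the hydrogen member's reaction energy from the phenyl member's gives the energy of a formal exchange: the phenyl member's reaction forwards, the hydrogen member's backwards. From M06-2X/def2-TZVP to ωB97M-V/def2-TZVP, -1.0 kcal/mol is the shift of the hydrogen member's reaction energy and -1.7 kcal/mol that of the phenyl member's: the difference goes from +1.3 kcal/mol to +0.6 kcal/mol, a change of 0.7 kcal/mol. For this class the count runs over 35 pairs, which draw on 33 reactions: one reaction energy shifts by 1.3 kcal/mol and a pair's difference by 0.4 kcal/mol (median sizes); in eight pairs out of ten the difference changes by 0.5 kcal/mol at most; for the 26 pairs that can be ranked at M06-2X/def2-TZVP, the ranking at ωB97M-V/def2-TZVP is the same in 24, reversed in none and too close to call in 2; this pair is part of that count. If the pair is a new one of this class, the difference at M06-2X/def2-TZVP serves as the estimate at ωB97M-V/def2-TZVP, to within 0.5 kcal/mol eight times out of ten; the ranking is kept in 24 of 26 ranked pairs; the 0.4 kcal/mol of a difference compares with 1.3 kcal/mol for a reaction energy on its own: at least double; the counts compare one setting with the other and give no verdict on either level. For this pair the rule is off by 0.7 kcal/mol, a miss outside the 0.5 kcal/mol that covers eight pairs in ten; at M06-2X/def2-TZVP the lower reaction energy belongs to the hydrogen member; at ωB97M-V/def2-TZVP the call is too close.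

How often such an estimate holds was counted on some computed cases of the class; for further cases it may hold less often.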